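The bonds that have to be broken in `CN(C)C(=O)[C@]1(C)C[C@H:1]2[C:2](=O)[O:6][C@@H:4]1[CH:8]=[CH:5]2>>O=[C:2]=[O:6].CN(C)C(=O)[C@]1(C)C[CH:1]=[CH:5][CH:8]=[CH:4]1` are C1-C2 and C4-O6, and the new bonds are pi bonds between atoms already joined. The step drawn here, read from left to right, is a retro-Diels-Alder loss of carbon dioxide from the bicyclic adduct of a 2-pyrone and an alkene. The reactant, `CN(C)C(=O)[C@]1(C)C[C@@H:1]2[CH:5]=[CH:8][C@H:4]1[O:6][C:2]2=O`, is a bridged bicycle with C1 and C4 as its bridgeheads. Three bridges of two atoms each join them. One is the lactone unit, in which C2 is the carbonyl carbon and O6 the ring oxygen. One is the alkene C5 and C8. The third is a saturated pair: a methylene carbon and a ring carbon that carries a methyl group and the dimethylamide group. C1 bears a hydrogen, C2, C5 and the methylene carbon. C4 bears a hydrogen, O6, C8 and the substituted ring carbon. Two molecules stand on the product side. The small one, `O=[C:2]=[O:6]`, consists of C2, O6 and the former carbonyl oxygen, and in it O6-C2 rises to a double bond. The other product, `CN(C)C(=O)[C@@]1(C)[CH:4]=[CH:8][CH:5]=[CH:1]C1`, is a cyclohexadiene, a carbocycle of six atoms. In this ring C1-C5 rises to a double bond, C8-C4 rises to a double bond, and C5-C8 drops to a single bond. The methylene carbon is bonded to C1, and the carbon with the methyl and dimethylamide groups is bonded to C4. Each reaction energy is taken between the separate, relaxed molecules of the two sides; the geometries come from B3LYP-D3(BJ)/def2-SVP and stay the same at both levels; all energies are electronic energies in the gas phase. The reaction energy of this step is -2.4 kcal/mol at B3LYP-D3(BJ)/def2-SVP, -8.8 kcal/mol at B3LYP-D3(BJ)/def2-TZVP: a shift of -6.4 kcal/mol. In this class, with 384 steps counted, the median shift is -6.7 kcal/mol and eight of ten fall between -7.5 kcal/mol and -6.2 kcal/mol; this step, one of those counted, lies inside that span. Given a further step of the class, its reaction energy at B3LYP-D3(BJ)/def2-SVP less 6.7 kcal/mol stands for the one at B3LYP-D3(BJ)/def2-TZVP, give or take 0.8 kcal/mol, as far as that span reaches from the median; the margin tells how well the one level can stand in for the other in this class, not how accurate either is. Worked on this step, -2.4 kcal/mol less 6.7 kcal/mol makes -9.1 kcal/mol; the calculation at B3LYP-D3(BJ)/def2-TZVP has -8.8 kcal/mol, 0.3 kcal/mol away, inside the margin. This step's reaction energy is better taken from ωB97M-V/def2-TZVP, which on the same geometries gives -0.5 kcal/mol.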